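What stands on the reacting atoms has to be settled before any number is asked for. In `CO[B:9](OC)[CH2:1]/[CH:2]=[CH:5]/Cl` the boron B9 carries two methoxy groups and the methylene carbon C1; C1 is joined to C2, and C2 is double-bonded to C5, which bears the chlorine. In `C[CH:3]=[O:8]` the carbonyl carbon C3 carries a methyl group and a hydrogen, and is double-bonded to O8. The product is `CO[B:9](OC)[O:8][C@H:3](C)[C@H:5](Cl)[CH:2]=[CH2:1]`. Reading one side against the other, C5-C3 forms and B9-O8 forms, while C1-B9 breaks. C2-C1 rises to a double bond, C5-C2 drops to a single bond, and O8-C3 drops to a single bond. The reacting atoms form a ring of six atoms at the transition state, and its shape is a boat.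

How high would such a saddle point lie, judged from the structures alone? The forecaster reasoned that a boat should suffer from eclipsing along the forming bonds and from a closer approach of the methyl group, the chlorine and the groups on boron. It expected the boat to lie above a chair arrangement. The forecaster thought that two oxygen substituents would leave the boron only moderately Lewis acidic. It also expected the chlorine on C5 to make the alkene a poorer nucleophile and the barrier higher. For the reaction energy the forecaster argued that the new carbon-carbon and boron-oxygen bonds should outweigh the carbon-boron bond and the carbonyl pi bond given up, and that the alkene would merely shift.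

A barrier needs a convention: barriers are counted from the separated molecules; unless something else is named they are given in electronic energy, in the gas phase, at ωB97M-V/def2-TZVP//B3LYP-D3(BJ)/def2-SVP. For this boat the calculation finds a barrier in electronic energy above the separated molecules at ωB97M-V/def2-TZVP//B3LYP-D3(BJ)/def2-SVP in the gas phase that comes to 12.5 kcal/mol. The blind forecast of 24.0 kcal/mol for the barrier in electronic energy above the separated molecules at ωB97M-V/def2-TZVP//B3LYP-D3(BJ)/def2-SVP in the gas phase was 11.5 kcal/mol too high. The product side comes out with a reaction energy of -43.7 kcal/mol in electronic energy between the separate, relaxed molecules of the two sides at ωB97M-V/def2-TZVP//B3LYP-D3(BJ)/def2-SVP in the gas phase. On the energy of the whole step, the blind forecast of -25.0 kcal/mol for the reaction energy in electronic energy between the separate, relaxed molecules of the two sides at ωB97M-V/def2-TZVP//B3LYP-D3(BJ)/def2-SVP in the gas phase was 18.7 kcal/mol too high.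

What does the same saddle point give at other levels? With the saddle point and the minima on both sides kept as optimised at B3LYP-D3(BJ)/def2-SVP, the barrier in electronic energy above the separated molecules in the gas phase comes to 4.7 kcal/mol at B3LYP-D3(BJ)/def2-SVP, 11.8 kcal/mol at B3LYP-D3(BJ)/def2-TZVP, 9.4 kcal/mol at M06-2X/6-311+G(d,p), 5.9 kcal/mol at M06-2X/6-31G(d) and 12.5 kcal/mol at ωB97M-V/def2-TZVP. Against the geometry's own level, in electronic energy in the gas phase, the change from B3LYP-D3(BJ)/def2-SVP to B3LYP-D3(BJ)/def2-TZVP//B3LYP-D3(BJ)/def2-SVP raises the barrier, counted from the separated molecules, by 7.1 kcal/mol. Next, in electronic energy in the gas phase, the change from B3LYP-D3(BJ)/def2-SVP to M06-2X/6-311+G(d,p)//B3LYP-D3(BJ)/def2-SVP raises the barrier, counted from the separated molecules, by 4.7 kcal/mol. Likewise, in electronic energy in the gas phase, the change from B3LYP-D3(BJ)/def2-SVP to M06-2X/6-31G(d)//B3LYP-D3(BJ)/def2-SVP raises the barrier, counted from the separated molecules, by 1.1 kcal/mol.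

What does a surrounding medium do? For toluene, going from the gas phase to a conductor-like polarizable continuum model of toluene at B3LYP-D3(BJ)/def2-SVP, in electronic energy, raises the barrier, counted from the separated molecules, by 1.6 kcal/mol, and going from the gas phase to the SMD (solvation model based on density) continuum model of toluene at B3LYP-D3(BJ)/def2-SVP, in electronic energy, raises the barrier, counted from the separated molecules, by 2.0 kcal/mol. For acetonitrile, going from the gas phase to a conductor-like polarizable continuum model of acetonitrile at B3LYP-D3(BJ)/def2-SVP, in electronic energy, raises the barrier, counted from the separated molecules, by 2.9 kcal/mol, and going from the gas phase to the SMD (solvation model based on density) continuum model of acetonitrile at B3LYP-D3(BJ)/def2-SVP, in electronic energy, raises the barrier, counted from the separated molecules, by 2.8 kcal/mol.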